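The six-membered ring of `[cH:8]1[n:4][n:7][c:10](C2CC2)[n:3][n:9]1` holds four nitrogen atoms and two carbon atoms. Counted round from C10, its atoms run C10, N7, N4, C8, N9, N3, so C8 and C10 stand opposite each other, with a pair of adjacent nitrogen atoms on either side. C10 carries a cyclopropyl ring, whereas C8 carries a hydrogen atom. In the alkene `O=[N+]([O-])/[CH:11]=[CH:6]/C1CC1`, the carbon-carbon double bond runs between C11 and C6: C11 carries a nitro group, and C6 carries a cyclopropyl ring, trans to the nitro group across that double bond. The step joins the two molecules: `C1CC1[c:10]1[n:7][n:4][cH:8][n:9][n:3]1.O=[N+]([O-])/[CH:11]=[CH:6]/C1CC1>>O=[N+]([O-])[C@H:11]1[C@H:8]2[N:4]=[N:7][C@:10](C3CC3)([N:3]=[N:9]2)[C@@H:6]1C1CC1`.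

The step drawn here, read from left to right, is a Diels-Alder reaction of an azine with an alkene or allene.

Two bonds form, C8-C11 and C10-C6. C8, the ring carbon with the hydrogen atom, is joined to C11, the carbon with the nitro group. C10 is joined to C6, so the two cyclopropyl rings end up on neighbouring atoms. In the drawn product, C8 and C10 are the bridgeheads of a bicyclic skeleton with three bridges of two atoms each: N4-N7, N9-N3 and C11-C6. C11-C6 drops to a single bond, and N4-N7 and N9-N3 rise to double bonds. C8-N4, C8-N9, N3-C10 and N7-C10 each drop to a single bond. The nitro group and both cyclopropyl rings come through the step as drawn unchanged, and the hydrogen atom stays on C8.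

Throughout, energies are given in electronic energy at B3LYP-D3(BJ)/def2-SVP in the gas phase and a barrier is counted from the complex of the two partners, unless something else is named. Bond orders are Wiberg bond orders in the IAO basis and charges are IAO charges.

The atoms to look at are the two pairs C8 and C11, and C10 and C6. 5% of the way along the stretch of the path in which the bonds change, the electronic energy at B3LYP-D3(BJ)/def2-SVP in the gas phase lies 11.3 kcal/mol above the complex of the two partners; C8-C11 measures 2.55 Å (bond order 0.06), C10-C6 measures 2.65 Å (0.05).

Where does the transition state lie? The transition state comes at 52% of the stretch of the path in which the bonds change. The two forming bonds have made 41% of their change in bond order at the transition state, on average: by that measure (under 40% early, over 60% late) it is central; where it lies on the way, in per cent of the stretch, is another measure.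

How high does it stand? The calculation gives a barrier of 23.9 kcal/mol in electronic energy above the complex of the two partners at B3LYP-D3(BJ)/def2-SVP in the gas phase. Beside that value stands a barrier of 25.1 kcal/mol in electronic energy above the complex of the two partners at ωB97M-V/def2-TZVP//B3LYP-D3(BJ)/def2-SVP in the gas phase. The path has a single stage.

Beyond the transition state, the bonds to look at are again C8-C11 and C10-C6. 74% of the way along the stretch of the path in which the bonds change, the electronic energy at B3LYP-D3(BJ)/def2-SVP in the gas phase lies 16.5 kcal/mol above the complex of the two partners; C8-C11 measures 1.73 Å (bond order 0.77), C10-C6 measures 2.04 Å (0.58). The path goes on beyond the point at 74% of that stretch: the energy there is still 22.5 kcal/mol above the minimum at the product end of the path. The step has a reaction energy of -6.0 kcal/mol in electronic energy between the minima at the two ends of the path at B3LYP-D3(BJ)/def2-SVP in the gas phase. This step's reaction energy is better taken from ωB97M-V/def2-TZVP, which on the same geometries gives -13.0 kcal/mol.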